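All the forecaster had were the drawn structures, the four bonds that change, and the question; no energy, no length, no optimised geometry. The starting ketone is `CC(=O)C(C)(N)CC(C)C`, and with labels on the reacting atoms it reads `CC(N)(C[CH:2](C)C)[C:5](=O)[CH3:1]`. C5 is the carbonyl carbon and C1 is the methyl group attached to it. C2 is the carbon further down the chain that carries two methyl groups and the hydrogen H2. In the step, C1-C5 breaks and C2-H2 breaks, while C2-C5 forms and C1-H2 forms. The products are the four-membered cyclic ketone `C[C:2]1(C)CC(C)(N)[C:5]1=O` and methane, `[CH4:1]`. The reacting atoms C1, C5, C2 and H2 make up a ring of four atoms at the transition state.

The forecaster reasoned that this would be a swap of single bonds among four centres with nothing to help it along. It thought that the carbonyl oxygen would be a bystander, and that the amino group would play no part because its carbon is not among the reacting atoms. To the forecaster, an exchange of this kind between saturated carbons (a mistaken description, since C5 is a carbonyl carbon) should cost about as much as tearing one of the bonds apart outright, or more. The forecaster argued that the tertiary hydrogen on C2 should be the easiest of the set to pull off, and that the two methyl groups on C2 should steady that carbon while it is short of a partner. On lengths, the forecaster pictured both carbon-carbon contacts at C5 as stretched partial bonds, with the breaking one expected to be the slightly longer of the two. The forecaster judged that bond making and bond breaking would be about equally advanced, and it concluded that the transition state would be central.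

Now to the geometry of the optimised saddle point, starting with the bond that closes the ring. In the product the calculation has a C2-C5 distance of 1.54 Å at the product end of the path, and on the way there it shows a C2-C5 distance of 2.00 Å at the transition state. The forecast of 2.10 Å for C2-C5 was 0.10 Å too long, which counts as a hit. The departing methyl group comes next: the ketone starts with a C1-C5 distance of 1.52 Å at the reactant end of the path, and the saddle point has a C1-C5 distance of 2.01 Å at the transition state. For this bond, the forecast of 2.15 Å for C1-C5 was 0.14 Å too long, which counts as a hit. The hydrogen sits between its two carbons, with a C2-H2 distance of 1.58 Å and a C1-H2 distance of 1.45 Å.

How far has each bond come? A word on the measure: bond orders are Wiberg bond orders in the IAO basis and charges are IAO charges, at B3LYP-D3(BJ)/def2-SVP. For the two bonds that break, C2-H2 has made 79% of its change in bond order at the transition state, and C1-C5 has made 60% of its change in bond order. For the two that form, C2-C5 has made 43% of its change in bond order, and C1-H2 has made 29% of its change in bond order. By this measure bond breaking runs ahead of bond making, against the forecaster's guess that the two would be about equally advanced. Over the set, the four forming and breaking bonds have made 53% of their change in bond order on average. On where the saddle point lies along the path, the blind forecast that the transition state would be central holds: the saddle point is central.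

What remains is the price of the step. For the energies, what follows is electronic energy at ωB97M-V/def2-TZVP on geometries from B3LYP-D3(BJ)/def2-SVP in the gas phase wherever nothing else is named, with each barrier counted from the minimum at the reactant end of the path. The change from ketone to ring plus methane shows a reaction energy in electronic energy between the minima at the two ends of the path at ωB97M-V/def2-TZVP//B3LYP-D3(BJ)/def2-SVP in the gas phase that comes to 17.8 kcal/mol. The climb to the saddle point was evaluated with three functionals on one set of structures. Two of them give a barrier in electronic energy above the minimum at the reactant end of the path at B3LYP-D3(BJ)/def2-SVP in the gas phase that comes to 95.6 kcal/mol and a barrier in electronic energy above the minimum at the reactant end of the path at M06-2X/def2-TZVP//B3LYP-D3(BJ)/def2-SVP in the gas phase that comes to 99.4 kcal/mol. The third yields a barrier in electronic energy above the minimum at the reactant end of the path at ωB97M-V/def2-TZVP//B3LYP-D3(BJ)/def2-SVP in the gas phase that comes to 99.3 kcal/mol. The blind forecast of 92.0 kcal/mol for the barrier in electronic energy above the minimum at the reactant end of the path at ωB97M-V/def2-TZVP//B3LYP-D3(BJ)/def2-SVP in the gas phase was 7.3 kcal/mol too low.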